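`[H]/[N:5]=[C:7](\C)[CH:1]([NH:8]C)[CH2:4]C`

Which groups sit at the reacting atoms? Carbon C1 carries one hydrogen, an ethyl group joined through its methylene carbon C4, and a methylamino group joined through N8; bonded to C1 is the imine carbon C7, which carries a methyl group and a double bond to N5, and N5 carries one hydrogen: `[H]/[N:5]=[C:7](\C)[CH:1]([NH:8]C)[CH2:4]C>>C[C:7]([NH2:5])(/[CH:1]=[N:8]/C)[CH2:4]C`.

The steps of one class all share one pattern of changing bonds between the same elements; in this step a carbon-carbon bond forms, a hydrogen-nitrogen bond forms, a carbon-carbon bond breaks, a hydrogen-nitrogen bond breaks, a carbon-nitrogen single bond becomes a double bond and a carbon-nitrogen double bond becomes a single bond; the members are steps that start from one molecule, taken from two public data sets and computed anew. In the steps of one class the same bonds change and the same ones share an atom; the members have at most 10 non-hydrogen atoms.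

What is the reactant? It is a single open-chain molecule, an imine with a secondary amine on the neighbouring carbon, and N8 carries H8 besides its methyl group.

Which bonds change at carbon? Atom C4 is bonded to C1 in the reactant and to C7 in the product: C4-C1 breaks and C7-C4 forms.

Which bonds change at nitrogen? Atom H8 is bonded to N8 in the reactant and to N5 in the product: N8-H8 breaks and N5-H8 forms. In the same step C1-N8 rises to a double bond and C7-N5 drops to a single bond.

Which ring do the reacting atoms form? At the saddle point C7, C4, C1, N8, H8 and N5 make up a ring of six atoms.

What is new in the product? The imine now lies at C1 and N8, and N5 is a primary amino group on C7, which now bears the ethyl group.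

The two barriers are taken from the minimum at the reactant end of the path; one level serves throughout, B3LYP-D3(BJ)/def2-SVP, for geometries and harmonic frequencies too; free energies are for an ideal gas at 1 atm, 298.15 K; in this class one molecule passes through the saddle point. Three terms lead from the electronic barrier to the free energy of activation: zero-point energy, thermal enthalpy, and minus the temperature times the entropy, each as a change. For this step the calculation gives 54.0 kcal/mol in electronic energy and 51.0 kcal/mol in free energy: its correction is -3.0 kcal/mol. Counted over 39 of the class's steps, the correction has a median of -3.1 kcal/mol; the middle four fifths reach from -4.5 kcal/mol to -2.0 kcal/mol; the step told here lies inside that range. The rule to carry over: electronic barrier less 3.1 kcal/mol gives the barrier in free energy, within 1.4 kcal/mol for at least four in five counted steps. Checked on this step itself: 50.9 kcal/mol from the rule, 51.0 kcal/mol from the calculation, a distance of 0.1 kcal/mol, inside the margin.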